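A: Take `O=[C:3]1[O:2][CH2:5][CH:8]=[CH:4][C@H:6]1C1CC1`. The cyclopropyl group sits on C6, next to the carbonyl carbon C3 of the ring ester. The ring oxygen O2 links C3 to the methylene carbon C5, and a double bond joins C4 and C8.

B: Which bonds have to change?

A: C6-C3 breaks and C5-O2 breaks. C6-C4 and C8-C5 rise to double bonds, O2-C3 rises to a double bond, and C4-C8 drops to a single bond. The products are `O=C=O` and `C=C/C=C/C1CC1`.

B: What would one expect from those structures alone, before any energy is in hand?

A: The forecaster reasoned that breaking a strong ester carbon-oxygen bond and a carbon-carbon bond in one event would keep the barrier high. It reasoned that no strongly polarizing group on the diene end would ease this.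

B: And the balance of the reaction?

A: The forecaster argued that the very strong second carbon-oxygen pi bond of carbon dioxide and the conjugated diene would repay the two bonds lost. The step should then be mildly downhill in electronic energy.

B: Now to the calculation. How is the barrier counted?

A: Barriers are counted from the reactant at its lowest located minimum; unless something else is named they are given in electronic energy, in the gas phase, at ωB97M-V/def2-TZVP//B3LYP-D3(BJ)/def2-SVP. On that count the calculation finds a 44.3 kcal/mol barrier in electronic energy above the reactant at its lowest located minimum at ωB97M-V/def2-TZVP//B3LYP-D3(BJ)/def2-SVP in the gas phase. As for its height, the blind forecast of 42.0 kcal/mol for the barrier in electronic energy above the reactant at its lowest located minimum at ωB97M-V/def2-TZVP//B3LYP-D3(BJ)/def2-SVP in the gas phase was 2.3 kcal/mol too low.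

B: And the reaction energy?

A: The computed balance is a -1.9 kcal/mol reaction energy in electronic energy between the separate, relaxed molecules of the two sides at ωB97M-V/def2-TZVP//B3LYP-D3(BJ)/def2-SVP in the gas phase. The blind forecast of -6.0 kcal/mol for the reaction energy in electronic energy between the separate, relaxed molecules of the two sides at ωB97M-V/def2-TZVP//B3LYP-D3(BJ)/def2-SVP in the gas phase was 4.1 kcal/mol too low.

B: Where else can the count of the barrier start?

A: From the minimum at the reactant end of the path, the calculation has a 44.3 kcal/mol barrier in electronic energy above the minimum at the reactant end of the path at ωB97M-V/def2-TZVP//B3LYP-D3(BJ)/def2-SVP in the gas phase.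

B: And the same geometries at other levels?

A: With the saddle point and the minima on both sides kept as optimised at B3LYP-D3(BJ)/def2-SVP, the barrier in electronic energy above the reactant at its lowest located minimum in the gas phase comes to 38.8 kcal/mol at B3LYP-D3(BJ)/def2-SVP, 44.6 kcal/mol at M06-2X/6-311+G(d,p), 46.9 kcal/mol at M06-2X/6-31G(d), 46.1 kcal/mol at ωB97X-D/def2-SVP and 44.3 kcal/mol at ωB97M-V/def2-TZVP.

B: Each one against the geometry's own level?

A: In electronic energy in the gas phase, the change from B3LYP-D3(BJ)/def2-SVP to M06-2X/6-311+G(d,p)//B3LYP-D3(BJ)/def2-SVP raises the barrier, counted from the reactant at its lowest located minimum, by 5.8 kcal/mol. Next, in electronic energy in the gas phase, the change from B3LYP-D3(BJ)/def2-SVP to M06-2X/6-31G(d)//B3LYP-D3(BJ)/def2-SVP raises the barrier, counted from the reactant at its lowest located minimum, by 8.1 kcal/mol. Then, in electronic energy in the gas phase, the change from B3LYP-D3(BJ)/def2-SVP to ωB97X-D/def2-SVP//B3LYP-D3(BJ)/def2-SVP raises the barrier, counted from the reactant at its lowest located minimum, by 7.3 kcal/mol.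

B: And the continuum solvents, at the geometry's own level?

A: Going from the gas phase to a conductor-like polarizable continuum model of acetonitrile at B3LYP-D3(BJ)/def2-SVP, in electronic energy, lowers the barrier, counted from the reactant at its lowest located minimum, by 1.8 kcal/mol. Next, going from the gas phase to the SMD (solvation model based on density) continuum model of acetonitrile at B3LYP-D3(BJ)/def2-SVP, in electronic energy, lowers the barrier, counted from the reactant at its lowest located minimum, by 1.3 kcal/mol. For the other medium, going from the gas phase to a conductor-like polarizable continuum model of toluene at B3LYP-D3(BJ)/def2-SVP, in electronic energy, moves the barrier, counted from the reactant at its lowest located minimum, by 0.9 kcal/mol, which counts as about the same. Last, going from the gas phase to the SMD (solvation model based on density) continuum model of toluene at B3LYP-D3(BJ)/def2-SVP, in electronic energy, moves the barrier, counted from the reactant at its lowest located minimum, by 0.4 kcal/mol, which counts as about the same.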